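`CC(C)(C)[N+:8]([B-:2](Cl)(Cl)[CH2:5][CH:9]=[CH2:1])=[CH2:4]`

Nitrogen N8 carries a tert-butyl group and, by a double bond, the methylene carbon C4, while boron B2 carries two chlorine atoms and an allyl chain made up of C5, C9 and C1: `CC(C)(C)[N+:8]([B-:2](Cl)(Cl)[CH2:5][CH:9]=[CH2:1])=[CH2:4]>>CC(C)(C)[N:8]([B:2](Cl)Cl)[CH2:4][CH2:1][CH:9]=[CH2:5]`. The step drawn here, read from left to right, is a transfer of the allyl group from boron to the imine carbon within the adduct of an allylborane with an imine, over a ring of six, giving an aminoborane. In the reactant, N8 bears a formal positive charge and B2 a formal negative charge, and a single bond joins these two atoms. The methylene carbon C5 is the end of the allyl chain bonded to boron, the methine carbon C9 stands next to it, and the terminal methylene carbon C1 is doubly bonded to C9. The new bond C1-C4 forms between that terminal carbon and the methylene carbon on nitrogen, and C5-B2 breaks. C9-C5 rises to a double bond, while C1-C9 and N8-C4 each drop to a single bond. In the product, B2 has three bonds, to N8 and the two chlorine atoms, and neither B2 nor N8 carries a formal charge. A chain of four carbons, running through C4, C1 and C9, stands on N8 and ends in the terminal methylene carbon C5. A barrier is counted from the reactant at its lowest located minimum; every barrier here is an electronic energy at B3LYP-D3(BJ)/def2-SVP; the structures are the gas-phase ones throughout, and a solvent model is laid on them in single-point calculations. The transition state computed for this step is a boat. This step's barrier is 16.1 kcal/mol in the gas phase and 19.4 kcal/mol in a conductor-like polarizable continuum model of acetonitrile, a shift of +3.3 kcal/mol with the change of medium. Across the 81 steps counted in this class, eight of ten shifts lie from +0.9 kcal/mol to +3.2 kcal/mol, around a median of +2.1 kcal/mol; this step belongs to those counted and lies above that span. For a further step that belongs to this class, the class's rule gives that step's barrier in the conductor-like model of acetonitrile as the one in the gas phase plus 2.1 kcal/mol, the margin being 1.2 kcal/mol (so far does the span reach from its median); what the margin covers is the shift's spread among the counted steps, not a model's error; more than half of the median shift is margin here (1.2 kcal/mol of 2.1 kcal/mol): the direction carries to a further step, the size much less so. This step's barrier by the rule is 16.1 kcal/mol plus 2.1 kcal/mol, which is 18.2 kcal/mol; the barrier computed in the conductor-like model of acetonitrile is 19.4 kcal/mol, so that 1.2 kcal/mol lies between the two, inside the margin; with nothing added the gap would be 3.3 kcal/mol; the margin goes by the span's longer side, so a step past the end that lies nearer the median may still be inside it.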